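The question is which bonds change, and between which named atoms, in the step `[H]/N=[C:9](/N)[CH:5](C)/[N:4]=[CH:3]/C>>C[C-:3]=[N+:4]=[CH:5]C.[H]/N=[CH:9]/N`. As drawn, the reacting atoms of this step lie in one open chain, and each carries its own groups. C3 is an imine carbon: it bears a methyl group and H3 and is double-bonded to N4. N4 carries no hydrogen and is joined to C5 by a single bond. C5 is a saturated carbon bearing a methyl group, one hydrogen, N4 and C9. C9 is the carbon of an amidine unit: besides C5 it bears a doubly bonded imino nitrogen, which carries one hydrogen, and a singly bonded amino group. Steps of two public data sets, computed anew, with the same pattern of forming, breaking and order-changing bonds between the same elements make up its class. The reactant `[H]/N=[C:9](/N)[CH:5](C)/[N:4]=[CH:3]/C` is one uncharged, open-chain molecule with eight heavy atoms, and the step splits it into two molecules. One bond forms and two break. H3 leaves C3 and passes to C9, so C3-H3 breaks and C9-H3 forms as a new bond. C5-C9 breaks, and this separates the amidine carbon from the rest of the chain. C5-N4 rises to a double bond, and the double bond at C3 remains. The bonds to the two methyl groups and to the two nitrogens on C9 stand outside the changes. The new chain of five heavy atoms, `C[C-:3]=[N+:4]=[CH:5]C`, has two double bonds at N4, which bears a formal positive charge; C3 bears a methyl group and a formal negative charge, and C5 bears its methyl group and its one hydrogen. The second product, `[H]/N=[CH:9]/N`, is formamidine, in which C9 bears the former H3 in the place of C5. Electronic energies in the gas phase, barriers from the minimum at the reactant end of the path; both levels on geometries from B3LYP-D3(BJ)/def2-SVP. +0.6 kcal/mol: by so much this step's barrier moves from M06-2X/def2-TZVP, 76.8 kcal/mol, to ωB97M-V/def2-TZVP, 77.4 kcal/mol. Over 48 steps of the class, computed alike, that change has a median of +0.3 kcal/mol; its middle eight tenths run from -0.4 kcal/mol to +1.1 kcal/mol: this step lies inside that span. The class's median move, +0.3 kcal/mol, is small: what counts on a next step of this class computed alike is the allowance: the barrier at M06-2X/def2-TZVP with the median added came within 0.8 kcal/mol of the barrier at ωB97M-V/def2-TZVP in eight of ten or more of these steps. For this step the sum is 77.1 kcal/mol and the barrier at ωB97M-V/def2-TZVP 77.4 kcal/mol: 0.3 kcal/mol apart, within the allowance; with nothing added the two barriers lie 0.6 kcal/mol apart; this step is one of the 48 steps counted.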